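`N/[CH:9]=[C:4](/O)C[C:2](O)=[O:3]`

Student: If I quote a barrier for this ring closure, how far does the number depend on the level at which it is evaluated?

Tutor: Start with the bonds. C2-C4 forms and C9-O3 forms. In the reactant `N/[CH:9]=[C:4](/O)C[C:2](O)=[O:3]`, C9 and C4 are the two carbons of a double bond; C9 carries the amino group and C4 a hydroxyl group. A methylene group links C4 to C2, the carbon of the acid group, and O3 is the oxygen drawn double to C2. In the product `N[C@@H:9]1[O:3][C@:2]2(O)C[C@@:4]21O`, C4-C9 drops to a single bond and C2-O3 drops to a single bond. Read the rings off the product: C2, the methylene carbon and C4 make a ring of three, while C9, O3, C2 and C4 make a ring of four, and the two rings share the C2-C4 bond. At the saddle point the reacting atoms form a ring of four atoms.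

The saddle point and the minima on both sides were optimised at B3LYP-D3(BJ)/def2-SVP; every other level is a single point on those geometries. Now the open questions. How high is the barrier with the dispersion term left out? How high is it with the other functional and the other basis set? What happens to the reaction energy?

A convention comes before any energy: what follows is electronic energy at B3LYP-D3(BJ)/def2-SVP in the gas phase wherever nothing else is named, with each barrier counted from the minimum at the reactant end of the path.

For the barriers, with the saddle point and the minima on both sides kept as optimised at B3LYP-D3(BJ)/def2-SVP, the barrier in electronic energy above the minimum at the reactant end of the path in the gas phase comes to 74.6 kcal/mol at B3LYP/def2-SVP, 73.5 kcal/mol at ωB97M-V/def2-TZVP and 74.7 kcal/mol at B3LYP-D3(BJ)/def2-SVP.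

The reaction energies come next. The calculation gives a reaction energy of 51.0 kcal/mol in electronic energy between the minima at the two ends of the path at B3LYP/def2-SVP//B3LYP-D3(BJ)/def2-SVP in the gas phase. At the geometry's own level it gives a reaction energy of 51.6 kcal/mol in electronic energy between the minima at the two ends of the path at B3LYP-D3(BJ)/def2-SVP in the gas phase. The third level gives a reaction energy of 46.1 kcal/mol in electronic energy between the minima at the two ends of the path at ωB97M-V/def2-TZVP//B3LYP-D3(BJ)/def2-SVP in the gas phase.

Now the shifts in the barrier. As for dispersion, at B3LYP-D3(BJ)/def2-SVP, in electronic energy, the D3(BJ) dispersion term moves the barrier, counted from the minimum at the reactant end of the path, by 0.1 kcal/mol, which counts as about the same. As for the change of functional and basis set, going from B3LYP-D3(BJ)/def2-SVP to ωB97M-V/def2-TZVP//B3LYP-D3(BJ)/def2-SVP, in electronic energy in the gas phase, lowers the barrier, counted from the minimum at the reactant end of the path, by 1.2 kcal/mol.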